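What barrier and what bond lengths come out for this step: `c1c(N2C[C@@H](OC2=O)CNC(=O)C)ccc(c1)-c1c[cH:9][c:1](/c(cc1)=N/C)[O:3][C:7]([CH:8]=[CH2:2])(C)C>>C(NC(=O)C)[C@H]1CN(c2ccc(C3=C[C@H:9]([C:1](/C(=N/C)C=C3)=[O:3])[CH2:2][CH:8]=[C:7](C)C)cc2)C(=O)O1`?

The forecaster reasoned that the ring bearing the imine would have much less stabilisation to lose than a benzene ring. It also reasoned that the product would gain a strong carbonyl group.

The change drawn is a Claisen rearrangement of an allyl aryl ether.

Let us read the drawings closely. In the reactant O3 links C1 to C7, and C7 carries two methyl groups and the vinyl group made of C8 and C2. Between the two drawings C7-O3 breaks and C2-C9 forms. O3-C1 turns into a double bond, C8-C7 turns into a double bond, and C2-C8 becomes single. In the product C9 is a ring carbon bearing the new chain.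

The forecaster thought that the two methyl groups on C7 would weaken the carbon-oxygen bond and would stabilise cationic character at that carbon. It argued that the imine-bearing ring would make O3 a good leaving partner. The forecaster expected all of these features to ease the barrier.

The forecaster expected the same features to shape the transition state. It pictured a dissociative structure around a tertiary, cation-stabilising C7. The forecaster expected C7-O3 to be strongly stretched in that structure. It expected the C2-C9 distance to be long there because C9 would be reluctant to pyramidalise. It also reasoned that the two fragments would interact only weakly at that distance.

Now for the calculation.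

The source of energies and coordinates is a neural network potential named OrbMol v2.

One note on the energies: gas-phase electronic energy is meant, measured from the reactant-side minimum.

For this step the calculation arrives at a 24.8 kcal/mol barrier. The blind forecast of 24.0 kcal/mol for the barrier lay 0.8 kcal/mol too low. The energy balance of the step comes out as a reaction energy that comes to -12.1 kcal/mol from the first minimum to the last. One initial conformer underlies the barrier.

Next, the saddle point itself. GFN2-xTB gave the Wiberg bond orders. Around the ring carbon and the oxygen the structure has C1-C9 with a bond order of 1.29 in the transition structure and O3-C1 with a bond order of 1.48. On the allyl side it has C8-C7 with a bond order of 1.35 and C2-C8 with a bond order of 1.56. The two bonds drawn as changing appear with C7-O3 with a bond order of 0.29 and C2-C9 with a bond order of 0.28.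

What about the distances? The carbon-oxygen bond comes with C7-O3 of length 1.46 Å at the reactant end and a C7-O3 distance of 2.05 Å at the saddle point. The guess of 2.25 Å for C7-O3 proved 0.20 Å too long. The carbon-carbon bond between C2 and C9 shows C2-C9 at 2.29 Å at the saddle and a C2-C9 distance of 1.54 Å in the path's last minimum. The blind guess of 2.45 Å for C2-C9 at the saddle came out 0.16 Å too long. The potential approximates ωB97M-V in def2-TZVPD. The energy of the saddle point was lowered by three tenths of a kcal/mol, to match DFT on like steps.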